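What barrier and reaction energy do three levels of theory give for the step `CC(=O)[CH:7]=[N+:3]=[N-:4].COC(OC)/[CH:1]=[CH:6]/C>>COC(OC)[C@H:1]1[N:4]=[N:3][C@H:7](C(C)=O)[C@@H:6]1C`, when all three are taken on the same optimised geometries?

Start with the groups on the reacting atoms. In `CC(=O)[CH:7]=[N+:3]=[N-:4]`, C7 carries one hydrogen and a carbonyl group that ends in a methyl group, and it is doubly bonded to N3. N3 bears the formal positive charge, and N4, at the end of the chain, bears the formal negative charge. In `C/[CH:6]=[CH:1]/C(OC)OC`, the double bond joins C1 and C6. C6 carries a methyl group, and C1 carries a carbon with two methoxy groups on it. Two bonds form, C7-C6 and N4-C1. C7-N3 drops to a single bond, and C6-C1 drops to a single bond. The product `COC(OC)[C@H:1]1[N:4]=[N:3][C@H:7](C(C)=O)[C@@H:6]1C` has a ring of five atoms, made up of C1, N4, N3, C7 and C6.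

As drawn, from left to right, this step is a 1,3-dipolar cycloaddition of a diazo compound to an alkene.

The saddle point and the minima on both sides were optimised at B3LYP-D3(BJ)/def2-SVP, and every other level here is a single point on those geometries. At the saddle point, the reacting atoms form a ring of five atoms, and the carbonyl group on C7 is s-trans.

How high is the barrier to this step, and what energy separates its two sides? Unless something else is named, barriers are counted from the separated molecules and given in electronic energy, in the gas phase, at B3LYP-D3(BJ)/def2-SVP. The calculation gives a 13.9 kcal/mol barrier in electronic energy above the separated molecules at B3LYP-D3(BJ)/def2-SVP in the gas phase. Across the whole step there is a reaction energy of -26.4 kcal/mol in electronic energy between the separate, relaxed molecules of the two sides at B3LYP-D3(BJ)/def2-SVP in the gas phase.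

What happens to these two numbers when the energies are taken at M06-2X/6-31G(d)? The saddle point now stands at a 15.4 kcal/mol barrier in electronic energy above the separated molecules at M06-2X/6-31G(d)//B3LYP-D3(BJ)/def2-SVP in the gas phase. The two sides of the step are separated by a reaction energy of -35.1 kcal/mol in electronic energy between the separate, relaxed molecules of the two sides at M06-2X/6-31G(d)//B3LYP-D3(BJ)/def2-SVP in the gas phase. In electronic energy in the gas phase, the change from B3LYP-D3(BJ)/def2-SVP to M06-2X/6-31G(d)//B3LYP-D3(BJ)/def2-SVP raises the barrier, counted from the separated molecules, by 1.5 kcal/mol.

The remaining question concerns M06-2X/def2-TZVP, which uses the same functional with another basis set. For the saddle point, single points there yield a 20.1 kcal/mol barrier in electronic energy above the separated molecules at M06-2X/def2-TZVP//B3LYP-D3(BJ)/def2-SVP in the gas phase. The two sides of the step come out with a reaction energy of -27.5 kcal/mol in electronic energy between the separate, relaxed molecules of the two sides at M06-2X/def2-TZVP//B3LYP-D3(BJ)/def2-SVP in the gas phase. In electronic energy in the gas phase, the change from B3LYP-D3(BJ)/def2-SVP to M06-2X/def2-TZVP//B3LYP-D3(BJ)/def2-SVP raises the barrier, counted from the separated molecules, by 6.2 kcal/mol.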